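Both reactants are five-membered rings holding one oxygen, `Clc1ccccc1[C:1]1=[CH:8][CH2:5]O[CH2:4]1` and `CC(=O)O[C:1]1=[CH:8][CH2:5]O[CH2:4]1`. In each, the oxygen links two saturated carbons, C5 bearing H5 and C4 bearing H4, and C1 and C8 carry the drawn double bond. The one change is the group on C1: 2-chlorophenyl in one member, attached through an aryl carbon, and acetoxy in the other, attached through an oxygen. C1 is bonded directly to C4, so the group sits on an atom next to one that loses a hydrogen. H5-C5 and C4-H4 break and H5-H4 forms in the same step, leaving the furan rings `Clc1ccccc1-c1ccoc1` and `CC(=O)Oc1ccoc1` beside dihydrogen, `[H][H]`.

The forecaster judged that the electronic effect of the group on C4 would be the lever between the two members. The forecaster reasoned that the ortho chlorine would twist the aryl ring and keep its conjugation partial along the path. The 2-chlorophenyl member was thought to behave close to an unsubstituted case. The forecaster argued that the acetoxy oxygen would push density toward C4 while C4-H4 loosened. The ester carbonyl should draw some of the lone pair away, and the forecaster still expected real help. The forecaster concluded that the acetoxy member would have the lower barrier by a gap that it estimated.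

Unless something else is named, an energy here is an electronic energy at ωB97M-V/def2-TZVP on geometries from B3LYP-D3(BJ)/def2-SVP in the gas phase, and a barrier is counted from the reactant at its lowest located minimum. The blind forecast that the acetoxy member would have the lower barrier does not hold: the barrier in electronic energy above the reactant at its lowest located minimum at ωB97M-V/def2-TZVP//B3LYP-D3(BJ)/def2-SVP in the gas phase for the 2-chlorophenyl member, 53.1 kcal/mol, is lower than that for the acetoxy member, 55.9 kcal/mol. As to the size of the gap, the blind forecast of 1.5 kcal/mol for the gap by which the acetoxy member would lie below the other, both barriers taken in electronic energy above the reactant at its lowest located minimum at ωB97M-V/def2-TZVP//B3LYP-D3(BJ)/def2-SVP in the gas phase, came out 4.3 kcal/mol too large. Going from 2-chlorophenyl to acetoxy on C1, the calculation finds that the barrier in electronic energy above the reactant at its lowest located minimum at ωB97M-V/def2-TZVP//B3LYP-D3(BJ)/def2-SVP in the gas phase of the acetoxy member lies 2.8 kcal/mol above that of the 2-chlorophenyl member.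

For the transition states, the bond orders are of Wiberg's kind, in the IAO basis and the charges are IAO charges, at B3LYP-D3(BJ)/def2-SVP. C4-H4 sits on the carbon next to C1, and H5-C5 on the carbon at the other side of the ring oxygen. The two members are about the same in the H5-H4 distance, the H5-C5 distance, the C4-H4 distance, the charge on H5, the charge on C5 and the charge on H4, all at the transition state. At the transition state of the 2-chlorophenyl member, H5-C5 and C4-H4 are about equally far along, and H5-C5 and C4-H4 are about equally far along at the transition state of the acetoxy member. In the optimised structure, H5-C5 at the transition state of the acetoxy member, 1.51 Å, and C4-H4, 1.51 Å, are about the same. The transition state is central in both members. At C4, the carbon bonded to C1, the charge on C4 at the transition state of the acetoxy member, -0.02 e, is more negative than that at the transition state of the 2-chlorophenyl member, 0.01 e.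

At the end of the step, with the furan and dihydrogen apart, the reaction energy in electronic energy between the separate, relaxed molecules of the two sides at ωB97M-V/def2-TZVP//B3LYP-D3(BJ)/def2-SVP in the gas phase for the acetoxy member, 16.3 kcal/mol, is higher than that for the 2-chlorophenyl member, 13.8 kcal/mol. For comparison, the barrier in electronic energy above the reactant at its lowest located minimum at B3LYP-D3(BJ)/def2-SVP in the gas phase for the acetoxy member, 52.8 kcal/mol, is higher than that for the 2-chlorophenyl member, 50.4 kcal/mol.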